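In `COC(=O)c1ccc([C@H:5]2[CH:6]=[CH:2][CH2:9][S@@:3](=O)[O:4]2)cc1>>COC(=O)c1ccc(/[CH:5]=[CH:6]/[CH:2]=[CH2:9])cc1.O=[S:3]=[O:4]` the bonds that have to break are C9-S3 and C5-O4. The step drawn here, read from left to right, is a retro-hetero-Diels-Alder loss of sulfur dioxide from a sultine to a diene.

The left side is a single molecule built around a six-membered ring. Going round it, C5 is joined to O4 and to C6, C6 is double-bonded to C2, C2 is joined to C9, C9 is joined to S3, and S3 closes the ring through O4. S3 also carries a double-bonded oxygen outside the ring. C5 carries one hydrogen and a benzene ring, and the para position of that benzene ring holds the methyl ester group. C9 is a methylene carbon with two hydrogens, while C6 and C2 carry one hydrogen each. C5 and S3 are both drawn as stereocentres.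

The right side is two separate molecules. One is an open-chain diene of four carbons, running from C5, with the benzene ring and one hydrogen, to C9, now a terminal methylene end. The other is sulfur dioxide, where S3 is bound to two oxygens, one of them O4. Neither C5 nor S3 is a stereocentre on this side, and no pair of atoms is newly joined.

C2-C6 drops to a single bond. C9-C2 rises to a double bond. C6-C5 also rises to a double bond, drawn trans, with the benzene ring and C2 on opposite sides of it. In the small molecule, O4-S3 rises to a double bond.

Each reaction energy is taken between the separate, relaxed molecules of the two sides; only the level of the energy changes: the geometries are those of B3LYP-D3(BJ)/def2-SVP; all energies are electronic energies in the gas phase. The reaction energy of this step is 9.7 kcal/mol at B3LYP-D3(BJ)/def2-SVP, 5.1 kcal/mol at ωB97M-V/def2-TZVP: a shift of -4.6 kcal/mol. Among the 326 steps counted for this class, the median shift is -5.8 kcal/mol, with eight of ten between -6.9 kcal/mol and -4.1 kcal/mol; among those counted, this step lies inside that span. As to a further step of the class, the class's rule gives its reaction energy at ωB97M-V/def2-TZVP as the one at B3LYP-D3(BJ)/def2-SVP less 5.8 kcal/mol; the margin is 1.7 kcal/mol, that span's farthest reach from its median; the margin is on the shift between the two levels alone, not on how accurate either level is. Worked on this step, 9.7 kcal/mol less 5.8 kcal/mol makes 3.9 kcal/mol; at ωB97M-V/def2-TZVP the calculation gives 5.1 kcal/mol, 1.2 kcal/mol away, inside the margin.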